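I start with what is drawn. The reactant is `[H]/N=C(/[N:1]=[O+]/[H])[N:3]([CH:4]=C)[CH2-:8]`. N3 is the crowded centre of the picture: it carries the vinyl group through C4, it carries the anionic methylene C8, and it is tied to the amidine carbon. That same carbon holds an imine nitrogen with its hydrogen, and it holds N1. N1 is doubly bonded to an oxygen that bears a hydrogen and the positive formal charge. The molecule is neutral overall, with the minus on C8 and the plus on that oxygen.

Now the product, `[H]/N=C(/[N:1](O)[CH:4]=C)[N:3]=[CH2:8]`. The vinyl group sits on N1. The oxygen on N1 is a plain hydroxyl group. N3 keeps C8, and the two are drawn with a double bond. Both formal charges are gone.

I list the bond changes. N1-C4 forms. C4-N3 breaks. C8-N3 rises to a double bond, and the bond from N1 to the oxygen drops to a single bond. The vinyl carbon C4 moves from one nitrogen to the other, across the amidine carbon that joins them. I commit to that reading: a shift of the vinyl group between the two nitrogen atoms.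

What is open? Where do N1 and C4 stand at the start of the stretch in which the bonds change? Where does the transition state lie? How high is the barrier? Does the path have one stage or several? Where do the atoms end up, and at what energy?

I need conventions for what comes. For the energies, barriers are counted from the minimum at the reactant end of the path; unless something else is named they are given in electronic energy, in the gas phase, at B3LYP-D3(BJ)/def2-SVP. For the bonds, by bond order is meant the Wiberg bond order in the IAO basis, by charge the IAO charge.

I go to the reactant end and look at C4 between its two nitrogen atoms. The calculation finds that at 1% of the stretch of the path in which the bonds change the electronic energy at B3LYP-D3(BJ)/def2-SVP in the gas phase is 11.5 kcal/mol above the minimum at the reactant end of the path, with N1-C4 at 2.32 Å (bond order 0.06), C4-N3 at 1.45 Å (0.96).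

Next I ask for the saddle point. On this path the transition state comes at 35% of the stretch of the path in which the bonds change. As a verdict on its position, judged by how far the bond changes have come, the transition state is early.

Then the two bonds at C4, each on its own. For the new bond, N1-C4 reaches half of its change at 37% of the stretch of the path in which the bonds change. For the old one, C4-N3 reaches half of its change at 42% of that stretch.

How many stages? In the computed profile the path has a single stage.

Now the height. The top of the path corresponds to a barrier of 28.0 kcal/mol in electronic energy above the minimum at the reactant end of the path at B3LYP-D3(BJ)/def2-SVP in the gas phase. Single points on the same geometries give a barrier of 26.2 kcal/mol in electronic energy above the minimum at the reactant end of the path at ωB97M-V/def2-TZVP//B3LYP-D3(BJ)/def2-SVP in the gas phase.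

I finish at the product end and look again at C4 and its two nitrogen atoms. There, at 99% of the stretch of the path in which the bonds change the electronic energy at B3LYP-D3(BJ)/def2-SVP in the gas phase is 27.8 kcal/mol below the minimum at the reactant end of the path, with N1-C4 at 1.43 Å (bond order 1.00), C4-N3 at 2.67 Å (0.01).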